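The isopropyl member: `[CH:5]#[N+:6][O-:3].CC(C)N(C)[C:8]#[N:7]>>CC(C)N(C)[c:8]1[o:3][n:6][cH:5][n:7]1`. The ethyl member: `[CH:5]#[N+:6][O-:3].CCN(C)[C:8]#[N:7]>>CCN(C)[c:8]1[o:3][n:6][cH:5][n:7]1`. One class holds both reactions shown: taken from left to right as drawn, either one is a 1,3-dipolar cycloaddition of a nitrile oxide to a cyano group.

Both members start from the same small partner, the nitrile oxide: hydrogen on C5, C5 triple-bonded to N6, and N6 joined to O3, with the plus charge on N6 and the minus charge on O3. Beside it on the left-hand side stands a molecule with a cyano group, C8 triple-bonded to N7, and C8 is attached to an amine nitrogen that also carries a methyl group. The right-hand side of each member is one molecule with a ring of five atoms: C8, O3, N6, C5 and N7. Two bonds are new there, C5-N7 and O3-C8. The triple bonds between C5 and N6 and between N7 and C8 are gone, both atom pairs now being ring bonds, and the charges on N6 and O3 are gone too. The one changed group sits on the amine nitrogen: isopropyl in the isopropyl member, ethyl in the ethyl member. On the left-hand side that nitrogen is bonded to the cyano carbon C8, on the right-hand side to the ring carbon C8. On both sides the nitrogen stands between the group and C8, and the group is bonded to no atom whose bonds change.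

For both members the reaction energy is taken between the separate, relaxed molecules of the two sides, right-hand side less left-hand side; only the kind of energy changes; level and medium stay B3LYP-D3(BJ)/def2-SVP and the gas phase; a difference of 1.0 kcal/mol or less is too close to call; above that, the lower reaction energy is the more negative or less positive one; the structures of reactants and products were optimised once, at B3LYP-D3(BJ)/def2-SVP, and their harmonic frequencies come from that level too; in the free energies the temperature is 298.15 K and each molecule is an ideal gas at 1 atm; two molecules end as one in both reactions: translation and rotation are given up for vibration, a loss of entropy that the free energy counts and the electronic energy does not. For the reaction energy in electronic energy the calculation returns -63.4 kcal/mol for the isopropyl member and -64.7 kcal/mol for the ethyl member; the two differ by 1.3 kcal/mol, with the ethyl member the lower. The reaction energies in free energy are -46.2 kcal/mol (the isopropyl member) and -47.1 kcal/mol (the ethyl member); neither is named as the lower, since 0.9 kcal/mol is too close to call. The ethyl member's reaction energy less the isopropyl member's equals the energy of an exchange on paper, in which the ethyl member's reaction runs forwards and the isopropyl member's backwards. The shifts from electronic energy to free energy are +17.2 kcal/mol (the isopropyl member) and +17.6 kcal/mol (the ethyl member): the difference goes from -1.3 kcal/mol to -0.9 kcal/mol, a change of 0.4 kcal/mol. The count for this class covers 60 pairs built from 45 reactions: by size, reaction energies shift by 17.7 kcal/mol in the median and differences change by 0.5 kcal/mol; eight in ten differences change by no more than 1.3 kcal/mol; 39 pairs can be ranked in electronic energy, and in free energy the ranking is unchanged in 31, reversed in none and lost, as too close, in 8; that count includes this pair. For a pair of the class that was not counted, take the difference as it stands in electronic energy and use that value in free energy: eight pairs out of ten stay within 1.3 kcal/mol; the ranking is kept in 31 of 39 ranked pairs; the 0.5 kcal/mol of a difference compares with 17.7 kcal/mol for a reaction energy on its own: at least double; agreement between the two settings is counted; the accuracy of the harmonic treatment is a separate matter. This pair: a change of 0.4 kcal/mol in the difference, within the 1.3 kcal/mol that covers eight pairs in ten; the ethyl member lies lower in electronic energy, while in free energy no lower member can be named.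

How often such an estimate holds was counted on some computed cases of the class; for further cases it may hold less often.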